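The terminal alkyne `COC(=O)OC(C)(C)[C:9]#[CH:2]` has two unlike ends. C2 carries one hydrogen and nothing else. C9 carries a carbon that bears two methyl groups and the oxygen of a methyl carbonate group, so the two alkyne carbons differ in what stands next to them. The partner `C[S:8][OH:7]` has a methyl group on S8, and S8 is bonded to O7, which holds H7. Both S8 and H7 have to find a place on the alkyne, and its two carbons offer two ways of sharing them out.

One way is drawn as `COC(=O)OC(C)(C)[C:9]#[CH:2].C[S:8][OH:7]>>COC(=O)OC(C)(C)[C:9](=[CH2:2])[S@@:8](C)=[O:7]`. Here C2-H7 forms, C9-S8 forms and O7-H7 breaks, all in the same step, and the product `[CH2:2]=[C:9]([S@@:8](C)=[O:7])C(C)(C)OC(=O)OC` has sulfur on the substituted carbon, beside a methylene end. The other way swaps the two carbons: C9-H7 forms, C2-S8 forms and O7-H7 breaks, again in the same step, and the product `COC(=O)OC(C)(C)/[CH:9]=[CH:2]/[S@:8](C)=[O:7]` has sulfur on the carbon that was terminal. In each product sulfur is drawn with a double bond to oxygen, and C2-C9 is drawn as a double bond where the alkyne has a triple bond. The bond that breaks is common to the two paths, and the new bonds are what separates them.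

Throughout, by bond order is meant the Wiberg bond order in the IAO basis, by charge the IAO charge, at B3LYP-D3(BJ)/def2-SVP. Three questions are open. How far have the changing bonds come at each transition state? How high is each barrier? And what, in the saddle points themselves, tells the two paths apart?

Start with the path that joins S8 to C9. Its optimised saddle point shows lengths of 1.55 Å for C2-H7 and 2.33 Å for C9-S8 and 1.10 Å for O7-H7 at the transition state of the sulfur at more substituted carbon path. Of the two new bonds, which has come further? C9-S8 is further along than C2-H7 at the transition state of the sulfur at more substituted carbon path, and at the transition state of the sulfur at more substituted carbon path, O7-H7 is less advanced than C9-S8. The two bonds that share H7 can then be read against each other: at the transition state of the sulfur at more substituted carbon path, O7-H7 and C2-H7 are about equally far along.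

Now the path that joins S8 to C2. The calculation has a saddle point with lengths of 1.49 Å for C9-H7 and 2.30 Å for C2-S8 and 1.13 Å for O7-H7 at the transition state of the sulfur at less substituted carbon path. The same two questions apply to this structure. At the transition state of the sulfur at less substituted carbon path, C9-H7 is less advanced than C2-S8, and O7-H7 and C9-H7 are about equally far along at the transition state of the sulfur at less substituted carbon path. Where do these two saddle points stand along their paths? The transition state is early in both paths.

How high are they? The level is ωB97M-V/def2-TZVP//B3LYP-D3(BJ)/def2-SVP in the gas phase and the energies are given in electronic energy, unless something else is named; a barrier is counted from the separated molecules. In the calculation, from the sulfur at more substituted carbon path to the sulfur at less substituted carbon path the barrier in electronic energy above the separated molecules at ωB97M-V/def2-TZVP//B3LYP-D3(BJ)/def2-SVP in the gas phase goes up by 1.4 kcal/mol, from 8.8 kcal/mol to 10.2 kcal/mol. The sulfur at more substituted carbon path is favoured over the sulfur at less substituted carbon path, of the paths computed.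

What sets the two transition states apart? The atoms that arrive from the partner come up for inspection, and for S8, O7 and H7 the answer is plain: the two paths are about the same in the charge on S8, the charge on O7 and the charge on H7, all at the transition state. The two alkyne carbons remain to be read, each with its own role in each path. In the path that joins S8 to C9, C2 receives H7, and the computed structure has -0.36 e on C2 at the transition state of the sulfur at more substituted carbon path and -0.05 e on C9. In the path that joins S8 to C2, C9 receives H7, and the computed structure has -0.19 e on C9 at the transition state of the sulfur at less substituted carbon path and -0.22 e on C2.

What of the two products, which hold the same atoms and differ in where sulfur ends up? As computed, the reaction energy in electronic energy between the separate, relaxed molecules of the two sides at ωB97M-V/def2-TZVP//B3LYP-D3(BJ)/def2-SVP in the gas phase on the sulfur at more substituted carbon path, -32.6 kcal/mol, is higher than that on the sulfur at less substituted carbon path, -34.3 kcal/mol. The calculation also provides a second pair of barriers, from the method behind the geometries: the barrier in electronic energy above the separated molecules at B3LYP-D3(BJ)/def2-SVP in the gas phase on the sulfur at more substituted carbon path, 1.8 kcal/mol, is lower than that on the sulfur at less substituted carbon path, 3.8 kcal/mol.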